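Which bonds change in the step `C[C@@H:2]1[O:4][CH:1]=[C:6]1c1ncco1>>C/[CH:2]=[C:6](\c1ncco1)[CH:1]=[O:4]`, and what barrier does it carry?

As drawn, from left to right, this step is a four-electron ring opening of a 2H-oxete.

C2 carries a methyl group and a hydrogen and is bonded to O4 and C6; it is the one stereocentre of the reactant as drawn. C1 carries a single hydrogen and is bonded to O4 and, by a double bond, to C6. C6 carries the oxazole ring, attached through the ring carbon that lies between the ring's nitrogen and oxygen. The reactant is a four-membered ring of C2, O4, C1 and C6. The product is an open-chain aldehyde, with C1 as the carbonyl carbon and O4 as the carbonyl oxygen. O4-C2 breaks, which opens the ring. O4-C1 rises to a double bond. C6-C2 rises to a double bond, and C1-C6 drops to a single bond. Across the new double bond, the product is drawn with the methyl group on C2 cis to the oxazole ring on C6, and the aldehyde group on C6 trans to that methyl group.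

One level serves throughout, B3LYP-D3(BJ)/def2-SVP, and the energies are electronic; the structures are the gas-phase ones throughout, and a solvent model is laid on them in single-point calculations; the zero of every barrier is the reactant at its lowest located minimum. The barrier of this step is 20.8 kcal/mol in a conductor-like polarizable continuum model of acetonitrile, 20.9 kcal/mol in the SMD (solvation model based on density) continuum model of acetonitrile: the change of model shifts the barrier by +0.1 kcal/mol. Taking the 318 counted steps of the class together, the barrier shifts by a median of +0.3 kcal/mol, in eight of ten steps by +0.1 kcal/mol to +0.5 kcal/mol; this step is one of the counted; it lies at the lower edge of that span. For a further step that belongs to this class, add 0.3 kcal/mol to its barrier in the conductor-like model of acetonitrile to estimate the one in the SMD model of acetonitrile; the margin on that is 0.2 kcal/mol, the span's greatest distance from the median; the margin speaks of the shift alone and leaves open whether either model is right; at 0.2 kcal/mol the margin is over half of the median's 0.3 kcal/mol: the rule says which way the barrier shifts rather than how far. Carried out on this step, the rule gives 20.8 kcal/mol plus 0.3 kcal/mol, that is 21.1 kcal/mol, while the SMD model of acetonitrile gives 20.9 kcal/mol; the two lie 0.2 kcal/mol apart, inside the margin; had nothing been added, only 0.1 kcal/mol would lie between the two: this step is served better without the rule.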